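`CC(=O)[CH:6]=[N+:2]=[N-:1].CS(=O)(=O)[C:4]#[N:7]>>CC(=O)[C@H:6]1[N:2]=[N:1][N:7]=[C:4]1S(C)(=O)=O`

`CC(=O)[CH:6]=[N+:2]=[N-:1].O=S(=O)(c1ccc(Cl)cc1)[C:4]#[N:7]>>CC(=O)[C@@H:6]1[N:2]=[N:1][N:7]=[C:4]1S(=O)(=O)c1ccc(Cl)cc1`

Read from left to right, both reactions drawn here are of one class: each is a 1,3-dipolar cycloaddition of a diazo compound to a cyano group.

The single change between the two structures lies on the sulfonyl sulfur of the cyano partner: the methyl member carries a methyl group there, and the 4-chlorophenyl member carries a 4-chlorophenyl group, with the chlorine opposite the sulfur on the benzene ring. The diazo partner is one and the same molecule in both members, diazoacetone. Its carbon C6 bears one hydrogen and an acetyl group and is bound to the central nitrogen N2, which carries the terminal nitrogen N1. The other partner is a sulfonyl cyanide: the cyano carbon C4 is bound to the sulfur and triply bound to N7, and the sulfur also carries two oxygens and the varied group. In each member two bonds form, C6-C4 and N1-N7, and no bond breaks. C6-N2 drops to a single bond. C4-N7, a triple bond in the cyano group, stands as a double bond in the product. The varied group is bound to the sulfur, and the sulfur is bound to C4, an atom that gains a bond. The group therefore sits further off, with the sulfur between it and the reacting atoms. Each product is a five-membered triazole ring running C6, N2, N1, N7, C4 and back to C6, with a double bond between N2 and N1. The acetyl group and a hydrogen stand on C6, and the sulfonyl group stands on C4.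

The zero of both barriers is the separated molecules; the kind of energy and the medium stay the same throughout: electronic energy, in the gas phase; at 1.0 kcal/mol or less a gap counts as too close to call; the geometries come from B3LYP-D3(BJ)/def2-SVP for both levels.

At M06-2X/def2-TZVP the calculation gives 12.9 kcal/mol for the methyl member and 14.7 kcal/mol for the 4-chlorophenyl member; between the two lies a gap of 1.8 kcal/mol, the methyl member being the lower.

The methyl member's barrier stands at 12.0 kcal/mol and the 4-chlorophenyl member's at 13.3 kcal/mol at ωB97M-V/def2-TZVP: the methyl member has the lower one, by 1.3 kcal/mol.

Between M06-2X/def2-TZVP and ωB97M-V/def2-TZVP the two barriers move by -0.9 kcal/mol (the methyl member) and -1.4 kcal/mol (the 4-chlorophenyl member): the gap (the 4-chlorophenyl member's barrier less the methyl member's) goes from +1.8 kcal/mol to +1.3 kcal/mol and so moves by 0.5 kcal/mol.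

Over 47 counted pairs, made of 39 reactions of this class, the median size of a barrier's move is 1.3 kcal/mol, that of a gap's move 0.4 kcal/mol; 1.2 kcal/mol or less holds for eight of ten gaps; counted over the 37 pairs whose gap is called at M06-2X/def2-TZVP: the same order at ωB97M-V/def2-TZVP in 35, the other order in none, too close to call in 2; this pair is among those counted.

As for a further pair of this class, the gap at ωB97M-V/def2-TZVP is usually found within 1.2 kcal/mol of the gap at M06-2X/def2-TZVP; a barrier by itself moves by 1.3 kcal/mol in the median, at least twice as far as a gap (0.4 kcal/mol); how true either level is lies outside these numbers.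

With 0.5 kcal/mol, the move of this pair's gap lies within the 1.2 kcal/mol that eight of ten keep; the methyl member has the lower barrier at M06-2X/def2-TZVP and at ωB97M-V/def2-TZVP alike: the order holds.

How often such an estimate holds was counted on some computed cases of the class; for further cases it may hold less often.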